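I start with the drawing: `COC(OC)[N+:6]([CH-:8][C:7](C)=[CH2:9])=[CH2:1]>>COC(OC)[N:6]1[CH:8]=[C:7](C)[CH2:9][CH2:1]1`. N6 carries a carbon with two methoxy groups, and it has two more neighbours. One is the methylene end C1, joined to N6 by a double bond. The other is C8, which bears one hydrogen. C7 is next to C8 and carries a methyl group and the methylene end C9. N6 has the formal plus charge and C8 the formal minus charge.

The two methylene ends are C1 and C9, and they are the atoms that meet. As drawn, from left to right, this step is a 1,5-electrocyclisation of a C-vinyl azomethine ylide. The new bond is C1-C9. The N6-C1 bond drops to a single bond. The C7-C9 bond drops to a single bond. The C8-C7 bond rises to a double bond. The product holds a ring of five atoms, and it has no formal charges.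

What I need now is a height. How high is the saddle point between these two structures? From which point do I count it? How much does the number depend on the level, and how much on the medium?

I fix the terms before any energy: read every energy as electronic energy at ωB97M-V/def2-TZVP on geometries from B3LYP-D3(BJ)/def2-SVP in the gas phase unless the sentence names something else, and every barrier as measured from the reactant at its lowest located minimum. I commit to that zero, and for this step the calculation has a 7.1 kcal/mol barrier in electronic energy above the reactant at its lowest located minimum at ωB97M-V/def2-TZVP//B3LYP-D3(BJ)/def2-SVP in the gas phase.

That is one starting point. The path itself begins at a minimum of its own, so I count from there next. The step then has a 7.1 kcal/mol barrier in electronic energy above the minimum at the reactant end of the path at ωB97M-V/def2-TZVP//B3LYP-D3(BJ)/def2-SVP in the gas phase.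

Now I hold the structures still and change the method. Level after level on the same structures (the saddle point and the minima on both sides, from B3LYP-D3(BJ)/def2-SVP), the barrier in electronic energy above the reactant at its lowest located minimum in the gas phase reads 8.1 kcal/mol at B3LYP-D3(BJ)/def2-SVP, 8.9 kcal/mol at B3LYP-D3(BJ)/def2-TZVP, 7.7 kcal/mol at M06-2X/6-311+G(d,p) and 7.1 kcal/mol at ωB97M-V/def2-TZVP.

I set two of these against the level of the geometries, one at a time. Set against B3LYP-D3(BJ)/def2-SVP, B3LYP-D3(BJ)/def2-TZVP//B3LYP-D3(BJ)/def2-SVP moves the barrier, counted from the reactant at its lowest located minimum, by 0.8 kcal/mol, which counts as about the same, both in electronic energy in the gas phase. Next comparison. Set against B3LYP-D3(BJ)/def2-SVP, M06-2X/6-311+G(d,p)//B3LYP-D3(BJ)/def2-SVP moves the barrier, counted from the reactant at its lowest located minimum, by 0.4 kcal/mol, which counts as about the same, both in electronic energy in the gas phase.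

Last comes the medium. I take the first solvent, in its two continuum models. The barrier, counted from the reactant at its lowest located minimum, moves by 0.5 kcal/mol, which counts as about the same, on the way from the gas phase into a conductor-like polarizable continuum model of acetonitrile, at B3LYP-D3(BJ)/def2-SVP, in electronic energy. The barrier, counted from the reactant at its lowest located minimum, moves by 0.3 kcal/mol, which counts as about the same, on the way from the gas phase into the SMD (solvation model based on density) continuum model of acetonitrile, at B3LYP-D3(BJ)/def2-SVP, in electronic energy.

Then I take the second solvent, in the same two kinds of model. The barrier, counted from the reactant at its lowest located minimum, moves by 0.3 kcal/mol, which counts as about the same, on the way from the gas phase into a conductor-like polarizable continuum model of toluene, at B3LYP-D3(BJ)/def2-SVP, in electronic energy. The barrier, counted from the reactant at its lowest located minimum, moves by 0.1 kcal/mol, which counts as about the same, on the way from the gas phase into the SMD (solvation model based on density) continuum model of toluene, at B3LYP-D3(BJ)/def2-SVP, in electronic energy.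

Where does the step lead? It leads to the uncharged ring `COC(OC)N1C=C(C)CC1`. The step has a reaction energy of -47.8 kcal/mol in electronic energy between the minima at the two ends of the path at ωB97M-V/def2-TZVP//B3LYP-D3(BJ)/def2-SVP in the gas phase. The path has a reaction energy of -41.6 kcal/mol in electronic energy between the minima at the two ends of the path at B3LYP-D3(BJ)/def2-SVP in the gas phase.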